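`O=[N+]([O-])c1cccc([C:7]2=[C:2](Cl)[CH2:6][O:5][C:3](=O)[CH2:1]2)c1`

Chlorine sits on C2 and the nitrophenyl group on C7, and these two carbons share the ring double bond. C6 is a methylene between C2 and O5. C1 is a methylene between C7 and the carbonyl carbon C3. The ring has six atoms: C7, C2, C6, O5, C3, C1. Neither substituent stands on an atom of a bond that breaks, but each stands on the neighbour of one.

The step as drawn: `O=[N+]([O-])c1cccc([C:7]2=[C:2](Cl)[CH2:6][O:5][C:3](=O)[CH2:1]2)c1>>O=[C:3]=[O:5].O=[N+]([O-])c1cccc([C:7](=[CH2:1])[C:2](Cl)=[CH2:6])c1`

As drawn, from left to right, this step is a retro-hetero-Diels-Alder loss of carbon dioxide from a 3,6-dihydro-2-pyranone to a diene.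

Reading across the arrow: C1-C3 and C6-O5 break, and the ring comes apart into two molecules. C3 leaves with O5 and its carbonyl oxygen as carbon dioxide, and O5-C3 rises to a double bond. C1-C7 and C2-C6 each rise to a double bond, and C7-C2 drops to a single bond. Chlorine stays on C2 and the nitrophenyl group stays on C7 in the diene `C=C(Cl)C(=C)c1cccc([N+](=O)[O-])c1`.

Open questions: how high is the saddle point between these two sides? On which side of zero does the reaction energy land? How far apart do the numbers lie from level to level?

The saddle point and the minima on both sides were optimised at B3LYP-D3(BJ)/def2-SVP, and every other level here is a single point on those structures. For the energies, what follows is electronic energy at B3LYP-D3(BJ)/def2-SVP in the gas phase wherever nothing else is named, with each barrier counted from the reactant at its lowest located minimum. The calculation finds a 39.9 kcal/mol barrier in electronic energy above the reactant at its lowest located minimum at B3LYP-D3(BJ)/def2-SVP in the gas phase. Next comes a reaction energy in electronic energy between the separate, relaxed molecules of the two sides at B3LYP-D3(BJ)/def2-SVP in the gas phase that comes to 3.0 kcal/mol.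

Now the single points, beginning with the one that keeps the basis set of the optimisation. This one gives a 41.5 kcal/mol barrier in electronic energy above the reactant at its lowest located minimum at B3LYP/def2-SVP//B3LYP-D3(BJ)/def2-SVP in the gas phase. Going from B3LYP-D3(BJ)/def2-SVP to B3LYP/def2-SVP//B3LYP-D3(BJ)/def2-SVP, in electronic energy in the gas phase, raises the barrier, counted from the reactant at its lowest located minimum, by 1.6 kcal/mol. For the overall step it has a reaction energy in electronic energy between the separate, relaxed molecules of the two sides at B3LYP/def2-SVP//B3LYP-D3(BJ)/def2-SVP in the gas phase that comes to -1.2 kcal/mol.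

Two single points remain, and each differs from the optimisation in both functional and basis set. One of them yields a 47.7 kcal/mol barrier in electronic energy above the reactant at its lowest located minimum at M06-2X/def2-TZVP//B3LYP-D3(BJ)/def2-SVP in the gas phase. Going from B3LYP-D3(BJ)/def2-SVP to M06-2X/def2-TZVP//B3LYP-D3(BJ)/def2-SVP, in electronic energy in the gas phase, raises the barrier, counted from the reactant at its lowest located minimum, by 7.8 kcal/mol. For the overall step there is a reaction energy in electronic energy between the separate, relaxed molecules of the two sides at M06-2X/def2-TZVP//B3LYP-D3(BJ)/def2-SVP in the gas phase that comes to 1.1 kcal/mol.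

The remaining single point comes with a 45.1 kcal/mol barrier in electronic energy above the reactant at its lowest located minimum at ωB97X-D/def2-TZVP//B3LYP-D3(BJ)/def2-SVP in the gas phase. Going from B3LYP-D3(BJ)/def2-SVP to ωB97X-D/def2-TZVP//B3LYP-D3(BJ)/def2-SVP, in electronic energy in the gas phase, raises the barrier, counted from the reactant at its lowest located minimum, by 5.2 kcal/mol. The overall step then has a reaction energy in electronic energy between the separate, relaxed molecules of the two sides at ωB97X-D/def2-TZVP//B3LYP-D3(BJ)/def2-SVP in the gas phase that comes to -0.5 kcal/mol.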